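Which bonds have to be made and broken in `C/[CH:5]=[CH:7]/[CH2:1][O:4]/[CH:2]=[CH:6]\C1CCC1>>C[C@H:5]([CH:7]=[CH2:1])[C@H:6](C1CCC1)[CH:2]=[O:4]`?

As drawn, from left to right, this step is a Claisen-type [3,3]-sigmatropic rearrangement of an allyl vinyl or allyl aryl ether, sulfide or amine.

C6-C5 forms, and O4-C1 breaks.

What is the reactant? It is an ether. O4 joins C1, a methylene carbon bonded to C7, to C2, and C2 is a carbon of the double bond to C6. C7 carries the other double bond, the one to C5.

How do the remaining bonds of the chain change as drawn? C2-O4 rises to a double bond, and C6-C2 drops to a single bond. C1-C7 rises to a double bond, and C7-C5 drops to a single bond.

What sits at the reacting atoms? C5 carries a methyl group, and C6 carries a cyclobutyl group. The methyl group and C1 stand trans across the double bond between C5 and C7. O4 and the cyclobutyl group stand cis across the double bond between C2 and C6.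

What is the product? It is an aldehyde with C2 as its carbonyl carbon, bonded to C6. C7 and C1 form a vinyl group on C5. C5 and C6 are both drawn as stereocentres.

Every barrier here is an electronic energy at B3LYP-D3(BJ)/def2-SVP; the structures are the gas-phase ones throughout, and a solvent model is laid on them in single-point calculations; every barrier is taken from the reactant at its lowest located minimum. The transition state computed for this step is a boat; the chair lies lower in energy. This step has a barrier of 29.1 kcal/mol in the gas phase and one of 28.3 kcal/mol in a conductor-like polarizable continuum model of toluene: a change of -0.8 kcal/mol. With 2,229 steps of this class counted, eight of ten shifts lie from -1.1 kcal/mol to -0.1 kcal/mol, around a median of -0.6 kcal/mol; this step is one of the counted; it lies within that span. For a further step that belongs to this class, its barrier in the gas phase less 0.6 kcal/mol stands for the one in the conductor-like model of toluene, in most cases within 0.5 kcal/mol, the span's greatest distance from the median; the margin speaks of the shift alone and leaves open whether the continuum model is right; more than half of the median shift is margin here (0.5 kcal/mol of 0.6 kcal/mol): the direction carries to a further step, the size much less so. Taking this step as the case, 29.1 kcal/mol less 0.6 kcal/mol is 28.5 kcal/mol, beside 28.3 kcal/mol computed in the conductor-like model of toluene, so that 0.2 kcal/mol lies between the two, inside the margin; with nothing taken off the gap would be 0.8 kcal/mol.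

How often such an estimate holds was counted on some computed cases of the class; for further cases it may hold less often.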